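Which bonds have to be broken and made in `CC(=O)c1cccc([C:4]2=[CH:1][C:9](=[O:10])[C:7](=[O:5])[O:3]2)c1>>CC(=O)c1cccc([C:4]([CH:1]=[C:9]=[O:10])=[O:3])c1.[C-:7]#[O+:5]`, with O3-C7 and C7-C9 as the bonds to break, and what barrier does the step carry? As drawn, from left to right, this step is a loss of carbon monoxide from a furan-2,3-dione to an alpha-oxoketene. Two bonds break, O3-C7 and C7-C9, and no pair of atoms that stands apart in the reactant becomes bonded: every other change is a change of order between atoms already joined. The reactant has a ring of five atoms, running O3, C4, C1, C9, C7 and back to O3. In that ring a double bond joins C4 and C1, and C1 bears one hydrogen. C9 carries O10 as a ketone oxygen, and C7 carries O5 as a carbonyl oxygen as well, with the ring oxygen O3 as its other neighbour beside C9. Outside the ring, C4 bears a benzene ring, and that benzene ring has an acetyl group meta to C4. No bond of the benzene ring or of the acetyl group stands among those that change, and no bond to hydrogen does either. The two bonds that break are the two single bonds at C7, and they detach C7 and O5 from the ring as one unit. The product has an open chain in place of the ring. O3-C4 rises to a double bond, and C4 now bears O3 as a ketone oxygen beside the benzene ring. C1-C4 drops to a single bond, and C9-C1 rises to a double bond, and C9, now bearing C1 and O10 alone, is the ketene carbon. In the other product, carbon monoxide, C7-O5 rises to a triple bond, drawn with a formal negative charge on C7 and a formal positive charge on O5. Geometries from B3LYP-D3(BJ)/def2-SVP; on them electronic energies in the gas phase, barriers from the reactant at its lowest located minimum. At B3LYP-D3(BJ)/def2-SVP this step's barrier is 27.8 kcal/mol, at ωB97M-V/def2-TZVP 27.7 kcal/mol: a move by -0.1 kcal/mol. Over 219 steps of the class, computed alike, that change has a median of -0.5 kcal/mol; its middle eight tenths run from -2.4 kcal/mol to +0.3 kcal/mol: this step lies inside that span. The class's median move, -0.5 kcal/mol, is small: what counts on a next step of this class computed alike is the allowance: the barrier at B3LYP-D3(BJ)/def2-SVP with the median added came within 1.9 kcal/mol of the barrier at ωB97M-V/def2-TZVP in eight of ten or more of these steps. For this step the sum is 27.3 kcal/mol and the barrier at ωB97M-V/def2-TZVP 27.7 kcal/mol: 0.4 kcal/mol apart, within the allowance.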